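For the step `C[C:3]1=[CH:9][C@H:10]2[O:1][C:8](=O)[C@:6]1(C(F)(F)F)[CH:5]=[CH:7]2>>O=[C:8]=[O:1].C[c:3]1[c:6](C(F)(F)F)[cH:5][cH:7][cH:10][cH:9]1`, how high is the barrier, how long are the two breaking bonds at the transition state, and where on the path does that point lie?

The forecaster could see the structures and the bonds that change, and it could see no number of the calculation. As drawn, from left to right, this step is a retro-Diels-Alder loss of carbon dioxide from the bicyclic adduct of a 2-pyrone and an alkyne. In `C[C:3]1=[CH:9][C@@H:10]2[CH:7]=[CH:5][C@@:6]1(C(F)(F)F)[C:8](=O)[O:1]2`, C6 carries the trifluoromethyl group and is bonded to C3, C5 and C8. C3 carries the methyl group and is double-bonded to C9, and C5 is double-bonded to C7. C10 joins C9 and C7 in the same six-membered carbocycle and also holds O1, and the bridge O1-C8 spans that ring from C10 to C6. Two bonds break, C6-C8 and C10-O1. The bridge leaves as `O=C=O`, and the ring stays behind in `Cc1ccccc1C(F)(F)F`.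

The forecaster reasoned that losing so stable a small molecule while a benzene ring forms should pull the step strongly downhill. It reasoned that this pull should hold the barrier down. The forecaster thought that C6 and C8 would both be better off with their bond gone, since C8 should end as the central carbon of a linear molecule. It expected C6-C8 to be the more stretched of the two bonds at the transition state. It expected C10-O1 to stay the shorter one, since that bond should start shorter and, it mistakenly thought, O1 should remain partly bonded to C8, whereas O1-C8 stays fully intact and goes from single to double. The forecaster pictured both bonds stretched part of the way to separation, and it concluded that the transition state should lie centrally on the path, close to neither end.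

Now to the calculation. For the energies, unless something else is named, an energy here is an enthalpy at B3LYP-D3(BJ)/def2-TZVP on geometries from B3LYP-D3(BJ)/def2-SVP in the gas phase, and a barrier is counted from the minimum at the reactant end of the path. How high is the climb? The step has an 11.0 kcal/mol barrier in enthalpy above the minimum at the reactant end of the path at B3LYP-D3(BJ)/def2-TZVP//B3LYP-D3(BJ)/def2-SVP in the gas phase. The blind forecast of 26.0 kcal/mol for the barrier in enthalpy above the minimum at the reactant end of the path at B3LYP-D3(BJ)/def2-TZVP//B3LYP-D3(BJ)/def2-SVP in the gas phase came out 15.0 kcal/mol too high. The path has a single stage.

Next come the two bridge bonds, starting with the carbon-carbon one. The optimised structures have C6-C8 measuring 1.57 Å at the reactant end of the path and C6-C8 measuring 1.79 Å at the transition state. The forecast of 2.30 Å for C6-C8 came out 0.51 Å too long. For the carbon-oxygen bond, the same two points of the path show C10-O1 measuring 1.47 Å at the reactant end of the path and C10-O1 measuring 1.91 Å at the transition state. The forecast of 2.05 Å for C10-O1 came out 0.14 Å too long, which counts as a hit. The guess that C6-C8 would be the more stretched bond and C10-O1 the shorter one does not hold.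

How far have the bonds come at that point? For this question, bond orders are Wiberg bond orders in the IAO basis and charges are IAO charges, at B3LYP-D3(BJ)/def2-SVP. The saddle point carries a bond order of 0.62 for C6-C8 at the transition state and a bond order of 0.45 for C10-O1. Within the departing bridge, the calculation has a bond order of 1.42 for O1-C8. In the ring, the same structure has a bond order of 1.73 for C5-C7 and a bond order of 1.67 for C3-C9. The neighbouring ring bonds stand at a bond order of 1.08 for C6-C5 and a bond order of 1.06 for C6-C3. Counted as progress, C6-C8 has made 30% of its change in bond order, and C10-O1 has made 50% of its change in bond order. At the transition state, C10-O1 is further along than C6-C8. On average the two breaking bonds stand at 40% of their change in bond order at the transition state, with a synchronicity of 0.75 at the transition state. On the place of the saddle point along the path, the blind forecast that the transition state would be central does not hold: the saddle point is early.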